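`C[C:1]#[CH:5].C1CCC([S:4][OH:7])C1>>C[C:1](=[CH2:5])[S@:4](C1CCCC1)=[O:7]`

`C[C:1]#[CH:5].Fc1ccccc1[S:4][OH:7]>>C[C:1](=[CH2:5])[S@:4](c1ccccc1F)=[O:7]`

One class holds both reactions shown: taken from left to right as drawn, either one is a syn addition of a sulfenic acid to an alkyne over five centres, giving the vinyl sulfoxide.

The single change between the two structures lies on S4: the cyclopentyl member carries a cyclopentyl group there, and the 2-fluorophenyl member carries a 2-fluorophenyl group. On the left-hand side of each reaction stand two molecules. One is the alkyne, with a methyl group on C1 and a terminal hydrogen on C5, and with C1 and C5 joined by a triple bond. The other is the sulfenic acid, in which S4 bears the varied group and O7, and O7 bears H7. On the right-hand side stands one molecule, the vinyl sulfoxide. The bond C5-H7 is new there, and so is C1-S4, while O7-H7 is gone. C5-C1 is a double bond on this side, S4 is drawn doubly bonded to O7, and C5 is a methylene end. In both members the varied group sits directly on S4, an atom whose bonds change, on either side of the reaction, attached through a ring carbon. The cyclopentyl ring holds five carbons and the phenyl ring six. The fluorine of the 2-fluorophenyl group stands further off, on the ring carbon next to the one attached to S4.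

Lower means further towards the negative; at 1.0 kcal/mol or less apart, two reaction energies are too close to call; gas phase and electronic energy are common to the four reaction energies; a reaction energy is, for both members, the difference between the separate, relaxed molecules of the two sides, left-hand side subtracted from right-hand side; the four numbers rest on the structures optimised at B3LYP-D3(BJ)/def2-SVP.

The reaction energies at B3LYP-D3(BJ)/def2-SVP are -27.5 kcal/mol (the cyclopentyl member) and -24.8 kcal/mol (the 2-fluorophenyl member); the cyclopentyl member's reaction energy is the lower of the two, by 2.7 kcal/mol.

Taken at ωB97M-V/def2-TZVP, the reaction energy is -30.9 kcal/mol in the cyclopentyl member's case and -29.0 kcal/mol in the 2-fluorophenyl member's, so that the cyclopentyl member lies 1.9 kcal/mol lower.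

The 2-fluorophenyl member's reaction energy less the cyclopentyl member's equals the energy of an exchange on paper, in which the 2-fluorophenyl member's reaction runs forwards and the cyclopentyl member's backwards.

Between B3LYP-D3(BJ)/def2-SVP and ωB97M-V/def2-TZVP the shifts in reaction energy are -3.4 kcal/mol for the cyclopentyl member, -4.2 kcal/mol for the 2-fluorophenyl member; that takes the difference from +2.7 kcal/mol to +1.9 kcal/mol: a change of 0.8 kcal/mol.

For this class the count runs over 217 pairs, which draw on 172 reactions: by size, reaction energies shift by 4.4 kcal/mol in the median and differences change by 0.5 kcal/mol; eight in ten differences change by no more than 1.2 kcal/mol; 144 pairs can be ranked at B3LYP-D3(BJ)/def2-SVP, and at ωB97M-V/def2-TZVP the ranking is unchanged in 124, reversed in none and lost, as too close, in 20; this pair was itself counted.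

Looking ahead to the next pair of this class, no correction is applied: the difference at B3LYP-D3(BJ)/def2-SVP is taken over at ωB97M-V/def2-TZVP, and eight times out of ten that misses by 1.2 kcal/mol or less; of the 144 ranked pairs the ranking survives in 124; one reaction energy alone shifts by 4.4 kcal/mol in the median, at least double the 0.5 kcal/mol of a difference; whether either level is right in itself, these counts do not say.

For this pair the rule is off by 0.8 kcal/mol, a miss within the 1.2 kcal/mol that covers eight pairs in ten; the ranking is the same both times: the cyclopentyl member lies lower at B3LYP-D3(BJ)/def2-SVP and at ωB97M-V/def2-TZVP.

How often such an estimate holds was counted on some computed cases of the class; for further cases it may hold less often.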